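In `C[c:4]1[n:3][n:2][cH:1][n:6][n:5]1`, C1 carries a hydrogen and C4 a methyl group. In `C[C:8]#[C:10]CC`, the triple bond joins C10, which bears an ethyl group, to C8, which bears a methyl group. The step as drawn is `C[c:4]1[n:3][n:2][cH:1][n:6][n:5]1.CC[C:10]#[C:8]C>>CC[C:10]1=[C:8](C)[C@@:4]2(C)[N:3]=[N:2][C@@H:1]1[N:6]=[N:5]2`. The step drawn here, read from left to right, is a Diels-Alder reaction of an azine with an alkyne. Two bonds form, C4-C8 and C1-C10. C8-C10 is drawn as a triple bond on the left and as a double bond on the right. N3-N2 and N5-N6 are double bonds on the right, and C4-N3, C4-N5, N2-C1 and N6-C1 are single bonds there.

From these structures the forecaster reasoned that both new bonds would form at a single transition state. It reasoned that the path would run in one stage between the complex and the bicyclic adduct. The forecaster argued that the methyl group on C4 would make that carbon less electrophilic and would hinder the approach to it. It judged that the ethyl and methyl groups of the alkyne would differ too slightly to matter. The forecaster concluded that C1-C10 should change before C4-C8 along the path. For the barrier, the forecaster judged that the unactivated alkyne would be a weak partner, that the methyl group would slightly weaken the ring as an acceptor and that the alkyl groups on the alkyne would help somewhat. The transition state was expected to be central.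

Two conventions come in here. Unless something else is named, an energy here is an electronic energy at B3LYP-D3(BJ)/def2-SVP in the gas phase and a barrier is counted from the complex of the two partners. The charges are IAO charges and the bond orders are of Wiberg's kind, in the IAO basis.

The atoms to watch are C4 with C8 and C1 with C10: once 4% of the stretch of the path in which the bonds change lies behind, the electronic energy at B3LYP-D3(BJ)/def2-SVP in the gas phase has come to 15.1 kcal/mol above the complex of the two partners; C4-C8 measures 2.73 Å (bond order 0.05), C1-C10 measures 2.55 Å (0.07). Where does the transition state lie? The transition state lies at 43% of the stretch of the path in which the bonds change. How far have the forming bonds moved at that point? The blind forecast that the transition state would be central does not hold: the two forming bonds have made 31% of their change in bond order at the transition state, on average: by that measure (under 40% early, over 60% late) it is early; where it lies on the way, in per cent of the stretch, is another measure.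

How high is the saddle point? The calculation gives a barrier that comes to 25.3 kcal/mol above the complex of the two partners, in electronic energy at ωB97M-V/def2-TZVP//B3LYP-D3(BJ)/def2-SVP in the gas phase. Beside it stands a barrier that comes to 23.6 kcal/mol above the complex of the two partners, in electronic energy at B3LYP-D3(BJ)/def2-SVP in the gas phase. The blind forecast of 23.0 kcal/mol for the barrier in electronic energy above the complex of the two partners at B3LYP-D3(BJ)/def2-SVP in the gas phase was 0.6 kcal/mol too low, which counts as a hit.

Do C1-C10 and C4-C8 change together or one after the other? The blind forecast that C1-C10 would change before C4-C8 along the path has the numbers leaning in its favour: the lengths and bond orders near both ends of the stretch put C1-C10 ahead, though not by enough on every measure for a firm call. And the overall course of the bond changes? The forecast that the path would run in one stage holds: along the path the bonds change in one stage.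

The same atoms, C4 with C8 and C1 with C10, are then read once more: once 97% of the stretch of the path in which the bonds change lies behind, the electronic energy at B3LYP-D3(BJ)/def2-SVP in the gas phase has come to 15.4 kcal/mol below the complex of the two partners; C4-C8 measures 1.66 Å (bond order 0.90), C1-C10 measures 1.55 Å (0.95). The path goes on beyond the point at 97% of that stretch: the energy there is still 10.3 kcal/mol above the minimum at the product end of the path. The step carries a -25.7 kcal/mol reaction energy between the minima at the two ends of the path, in electronic energy at B3LYP-D3(BJ)/def2-SVP in the gas phase.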